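Three bonds have to be made or broken in `C#[C:8][CH2:4]/[N:7]=[CH:1]/C>>C[C-:1]=[N+:7]=[CH2:4].C#[CH:8]`: C8-H1 forms, while C1-H1 and C4-C8 break. This step is classed by the bonds that change in it: a carbon-hydrogen bond forms, a carbon-carbon bond breaks, a carbon-hydrogen bond breaks and a carbon-nitrogen single bond becomes a double bond; the other members are steps that start from one molecule, taken from two public data sets and computed anew, that share this pattern. Of a structure only the changing bonds, and which of them have an atom in common, decide on membership; 9 non-hydrogen atoms is the largest member's size. The starting material is one neutral open-chain imine. Its imine carbon C1 bears a methyl group and the hydrogen H1, and a double bond joins C1 to the nitrogen N7. N7 has one further substituent, the methylene carbon C4, which is linked by a single bond to C8, the inner carbon of a terminal alkyne. C8 carries no hydrogen in the reactant. Along the chain, two atoms, N7 and C4, lie between the carbon that gives up H1 and the carbon that receives it. H1 leaves C1 and ends on C8. In the same step the C4-C8 bond is lost, and the single molecule splits into two products. The alkyne unit becomes ethyne, in which C8 now bears the former H1. The other product is a cumulated chain of C1, N7 and C4, in which C4-N7 rises to a double bond. C4 is its methylene end, N7 carries a positive formal charge, and C1 carries a negative formal charge with the methyl group as its one substituent. The two barriers told here count from the minimum at the reactant end of the path; in this class one molecule passes through the saddle point; all at B3LYP-D3(BJ)/def2-SVP, geometries and harmonic frequencies too, as an ideal gas at 298.15 K and 1 atm. From electronic to Gibbs free energy a barrier adds three changes: zero-point energy, thermal enthalpy, and entropy times minus the temperature. -4.0 kcal/mol: that is the correction of this step, whose barrier is 64.7 kcal/mol in electronic energy and 60.7 kcal/mol in free energy. One molecule keeps its translation and nearly all its rotation: the entropy term alone comes to -0.5 kcal/mol. The class is counted over 38 steps: their median correction is -5.9 kcal/mol, and four in five of them fall between -7.3 kcal/mol and -3.7 kcal/mol; the step told here lies inside that range. With 5.9 kcal/mol taken off, the electronic barrier met the barrier in free energy within 2.2 kcal/mol in at least four of five counted steps; the same serves for a further step of the class. Tried on this step: 64.7 kcal/mol with 5.9 kcal/mol taken off comes to 58.8 kcal/mol; the calculation gives 60.7 kcal/mol: 1.9 kcal/mol off, inside the margin.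

How often such an estimate holds was counted on some computed cases of the class; for further cases it may hold less often.

B3LYP-D3(BJ)/def2-SVP puts this step's electronic barrier too low: on the same geometries ωB97M-V/def2-TZVP gives 73.3 kcal/mol.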